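In `C/[CH:6]=[CH:8]/[CH:7]=[CH:3]\[C:4](C(F)(F)F)=[C:5]=O>>C[C@H:6]1[CH:8]=[CH:7][CH:3]=[C:4](C(F)(F)F)[C:5]1=O`, C6 carries a methyl group and one hydrogen, and its neighbour in the chain is C8. C5, the atom at the other end of the chain, is the ketene carbon; it carries the oxygen, and its neighbour C4 bears a trifluoromethyl group. C3, on the other side of C4, carries one hydrogen. The reactant is an open-chain ketene, and a diene running from C3 through C7 and C8 to C6 is attached to its carbon C4. The two ends of the chain meet when C5-C6 forms, and this new bond closes the ring. In the same step C8-C6 drops to a single bond and C7-C8 rises to a double bond; C3-C7 drops to a single bond and C4-C3 rises to a double bond; C5-C4 drops to a single bond. The product is a ketone with a six-membered carbon ring. C6 is now a saturated ring carbon, drawn as a stereocentre of one configuration, and C5 is now the carbonyl carbon of the ring.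

A card (the numbers of one class's reactions, counted together) of this reaction's class rests on 33 reactions that we have computed ourselves; each is, as drawn, a six-electron ring closure of a dienylketene to a cyclohexa-2,4-dienone; all of them start from a dienylketene with an (E) methyl group on the diene's end carbon and a group on the ketene's outer carbon. The level is ωB97M-V/def2-TZVP//B3LYP-D3(BJ)/def2-SVP in the gas phase, the energies are electronic, and a barrier counts from the minimum at the reactant end of the path. On the card the middle eight tenths of the barriers run from 4.7 kcal/mol to 10.9 kcal/mol, around a median of 8.9 kcal/mol. The card's test on itself: each member is left out in turn and given the median of the others; the mean absolute error is 1.6 kcal/mol, and 67% of the estimates lie within two kcal/mol. The estimate for this reaction is 8.9 kcal/mol: the median of the members beside it. Calculated, this reaction's barrier is 9.8 kcal/mol. The range of eight in ten of the card's barriers has this one inside it. The estimate stands 0.9 kcal/mol too low, which is smaller than the 1.6 kcal/mol that the card errs by on the mean. At the saddle point, for C5-C6 the card's middle eight tenths run from 2.16 Å to 2.32 Å, the card's estimate is 2.23 Å, the calculated length 2.19 Å.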